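The reactant end of the path holds two separate molecules, and the change between them and the product is drawn as `CC(C)/[CH:7]=[S+:8]/[O-:9].Fc1ccccc1[C:2]#[CH:1]>>CC(C)[C@H:7]1[S:8][O:9][C:2](c2ccccc2F)=[CH:1]1`.

The step drawn here, read from left to right, is a 1,3-dipolar cycloaddition of a sulfine (a thiocarbonyl oxide) to an alkyne.

In the sulfine, C7 carries an isopropyl group and one hydrogen and is double-bonded to S8. S8 bears a formal positive charge and is bonded to O9, which bears a formal negative charge. In the alkyne, C1 and C2 are joined by a triple bond; C1 carries a hydrogen, and C2 carries a phenyl ring with a fluorine on the ring carbon next to the point of attachment.

Two bonds form in the drawing. The new bond C7-C1 joins the carbon of the sulfine to the hydrogen-bearing end of the alkyne, and the new bond O9-C2 joins the oxygen to the end that holds the ring. C7-S8 drops to a single bond, C1-C2 is a double bond in the product, and the formal charges on S8 and O9 are gone. The product holds a five-membered ring with sulfur and oxygen as neighbours, and C7 is a stereocentre in it.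

From here on the numbers come from the calculation. Bond orders are Wiberg bond orders in the IAO basis and charges are IAO charges. What follows is electronic energy at B3LYP-D3(BJ)/def2-SVP in the gas phase wherever nothing else is named, with each barrier counted from the complex of the two partners. The two distances to watch are C7-C1 and O9-C2. 25% into the stretch of the path in which the bonds change, the electronic energy at B3LYP-D3(BJ)/def2-SVP in the gas phase stands at 18.4 kcal/mol above the complex of the two partners; C7-C1 is 2.13 Å long (bond order 0.34), O9-C2 is 2.59 Å long (0.14).

Where does the transition state lie on this path? The transition state comes at 29% of the stretch of the path in which the bonds change, and judged by how far the bond changes have come, the transition state is early.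

How high is it? The calculation finds a barrier of 18.7 kcal/mol in electronic energy above the complex of the two partners at B3LYP-D3(BJ)/def2-SVP in the gas phase. Beside it stands a barrier of 26.8 kcal/mol in electronic energy above the complex of the two partners at ωB97M-V/def2-TZVP//B3LYP-D3(BJ)/def2-SVP in the gas phase.

Do C7-C1 and O9-C2 change together, or one after the other? Along the path O9-C2 lags behind C7-C1. C7-C1 reaches half of its change at 33% of the stretch of the path in which the bonds change, and O9-C2 reaches half of its change at 68% of that stretch. The path has a single stage.

Beyond the transition state, the bonds to look at are again C7-C1 and O9-C2. 97% into the stretch of the path in which the bonds change, the electronic energy at B3LYP-D3(BJ)/def2-SVP in the gas phase stands at 34.8 kcal/mol below the complex of the two partners; C7-C1 is 1.54 Å long (bond order 0.99), O9-C2 is 1.49 Å long (0.95).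

At 97% of that stretch the path is not yet at its end: the energy there lies 20.1 kcal/mol above the minimum at the product end of the path. The path has a reaction energy of -54.9 kcal/mol in electronic energy between the minima at the two ends of the path at B3LYP-D3(BJ)/def2-SVP in the gas phase. A basis as small as def2-SVP describes oxidised sulfur poorly. B3LYP-D3(BJ)/def2-SVP puts this step's reaction energy too low: on the same geometries ωB97M-V/def2-TZVP gives -45.9 kcal/mol.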